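Two bonds have to be made and two broken in `NC[C:5](C[CH:3]=[O:8])([OH:6])[CH2:7]O>>NC[C:5](C[CH:3]([OH:8])[CH2:7]O)=[O:6]`: C3-C7 and O8-H6 form, while C7-C5 and O6-H6 break. What changes in this step is this: a carbon-carbon bond forms, a hydrogen-oxygen bond forms, a carbon-carbon bond breaks, a hydrogen-oxygen bond breaks, a carbon-oxygen single bond becomes a double bond and a carbon-oxygen double bond becomes a single bond; the class of this step holds steps that start from one molecule, taken from two public data sets and computed anew, that share one pattern of such changes with it. Of a structure only the changing bonds, and which of them have an atom in common, decide on membership; 10 non-hydrogen atoms is the largest member's size. The reactant is an open-chain hydroxy aldehyde that also carries a primary amino group. C5 is a tertiary alcohol carbon with four carbon or oxygen neighbours: the hydroxyl oxygen O6, which carries H6; the hydroxymethyl carbon C7; the carbon of an aminomethyl group; and a methylene carbon. That methylene carbon links C5 to C3, the aldehyde carbon, which bears one hydrogen and the doubly bonded oxygen O8. C7 carries two hydrogens and a hydroxyl group, and the amino nitrogen carries two hydrogens. In the same step, C5-O6 rises to a double bond and C3-O8 drops to a single bond. At the saddle point the reacting atoms C3, C7, C5, O6, H6 and O8 form a ring of six atoms. The product is a ketone and a secondary alcohol: C5 is now the carbonyl carbon, with O6 as its oxygen, and C3 now bears the hydroxyl group of O8 and the former H6 along with the hydroxymethyl group through the new bond to C7. In this class one molecule passes through the saddle point; level, geometries and harmonic frequencies: B3LYP-D3(BJ)/def2-SVP, gas phase; both barriers count from the minimum at the reactant end of the path. No vibration is ever at rest; what all of them keep at absolute zero is the zero-point energy, and its change enters the barrier. For this step the calculation gives 62.4 kcal/mol in electronic energy and 59.8 kcal/mol with zero-point energy: its correction is -2.6 kcal/mol. Counted over 162 of the class's steps, the correction has a median of -3.3 kcal/mol; the middle four fifths reach from -4.6 kcal/mol to -2.2 kcal/mol; the step told here lies inside that range. With 3.3 kcal/mol taken off, the electronic barrier met the barrier with zero-point energy within 1.3 kcal/mol in at least four of five counted steps; the same serves for a further step of the class. The rule's answer for this step is 59.1 kcal/mol, the calculated barrier 59.8 kcal/mol; they part by 0.7 kcal/mol: inside the margin.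

How often such an estimate holds was counted on some computed cases of the class; for further cases it may hold less often.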